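Question: which bonds change in the step `C[N@+:1](c1ccccc1F)([CH2:5][C:9]#[CH:2])[O-:8]>>C[N:1](c1ccccc1F)[O:8][CH:2]=[C:9]=[CH2:5]`, and what does the calculation give for its two sides?

On the left, `C[N@+:1](c1ccccc1F)([CH2:5][C:9]#[CH:2])[O-:8]` has a positively charged nitrogen, N1, bearing a methyl group, an ortho-fluorophenyl group, the negatively charged oxygen O8 and the methylene carbon C5. From C5 the chain runs to the alkyne carbon C9 and ends at C2, a terminal carbon with one hydrogen. On the right stands `C[N:1](c1ccccc1F)[O:8][CH:2]=[C:9]=[CH2:5]`, in which no atom bears a formal charge. Each side is one molecule, made of the same atoms.

As drawn, from left to right, this step is a [2,3] shift of propargylamine N-oxides to O-allenyl hydroxylamines.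

One bond is new on the product side: C2-O8, which joins the oxygen to the terminal carbon of the chain. One bond is gone: C5-N1, which tied the methylene carbon to nitrogen. The three-carbon chain is attached to nitrogen through C5 on the left and to oxygen through C2 on the right. C2-C9 is drawn as a triple bond in the reactant and as a double bond in the product. C9-C5 is drawn as a single bond in the reactant and as a double bond in the product, where C9 stands between two double bonds and C5 is a methylene end. N1 is drawn with a defined configuration on the left and with none on the right, where it has three bonds.

A single level serves throughout, B3LYP-D3(BJ)/def2-SVP in the gas phase, for geometries and harmonic frequencies too; the class is one in which one molecule becomes another; both reaction energies are taken between the reactant and the product, each at its lowest located minimum, the reactant side's energy being taken off the product side's; free energies are for ideal gases at 298.15 K, each species at 1 atm; the entropy term of a correction is minus that temperature times the change of entropy, so a loss of entropy gives it a plus sign.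

This step has an electronic reaction energy of -25.5 kcal/mol; in free energy it stands at -27.7 kcal/mol: a correction of -2.2 kcal/mol.

Zero-point energy and thermal enthalpy give -0.1 kcal/mol of the correction, the entropy term -2.1 kcal/mol.

Whatever the class, over 17,607 computed steps in which one molecule becomes another, the largest with 26 non-hydrogen atoms, the corrections have +0.1 kcal/mol as their median, and four in five of them lie from -1.6 kcal/mol to +3.1 kcal/mol; a step of an unknown class can go by the rule by the count of molecules: its electronic reaction energy alone, with a margin of 3.0 kcal/mol.

In this class by itself 36 steps are counted: a median correction of -1.8 kcal/mol, with four in five from -2.7 kcal/mol to -1.6 kcal/mol; this step's own correction lies inside that range.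

The reaction energy in free energy of a further step of this class is estimated as its electronic reaction energy less 1.8 kcal/mol, the margin being 0.9 kcal/mol, and at least four in five of the counted corrections lie that near the median; both margins are on the correction between the two kinds of energy, neither on the level's own error.

This step by the count of molecules: -25.5 kcal/mol unchanged, against -27.7 kcal/mol from the calculation, a gap of 2.2 kcal/mol, inside the count's margin of 3.0 kcal/mol.

By the class's median, -25.5 kcal/mol less 1.8 kcal/mol, the estimate for this step is -27.3 kcal/mol: a gap of 0.4 kcal/mol to the computed -27.7 kcal/mol, inside the class's margin of 0.9 kcal/mol; the nearer estimate is the class's. For steps of this kind the more reliable ωB97M-V/def2-TZVP puts the electronic reaction energy about 6 kcal/mol higher than B3LYP-D3(BJ)/def2-SVP does, which would make it about -20 kcal/mol for this step.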